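`C[C:2]#[N+:7][CH-:4][C:6](OC(F)(F)F)=[CH2:5]`

Which bonds have to be made and broken among C2, N7, C4, C6 and C5 in `C[C:2]#[N+:7][CH-:4][C:6](OC(F)(F)F)=[CH2:5]>>C[C:2]1=[N:7][CH:4]=[C:6](OC(F)(F)F)[CH2:5]1`?

The step drawn here, read from left to right, is a 1,5-electrocyclisation of a C-vinyl nitrile ylide.

What is the starting molecule? It is an open chain of five labelled atoms. C2 carries a methyl group and is triple-bonded to N7, which bears the formal positive charge. N7 is joined to C4, a CH carbon with the formal negative charge. C4 is joined to C6, and C6 carries the trifluoromethoxy group and a double bond to C5, the methylene end of the chain.

Which bonds change? C2-C5 forms and joins the two ends of the chain. C6-C5 drops to a single bond. C2-N7 drops to a double bond. C4-C6 rises to a double bond. The drawing marks no bond that breaks.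

What is new in the product? `C[C:2]1=[N:7][CH:4]=[C:6](OC(F)(F)F)[CH2:5]1` is a neutral five-membered ring. C5, still a methylene carbon, now links C6 to C2, and C2 now has three neighbours: its methyl group, N7 and C5.

Both barriers count from the reactant at its lowest located minimum, at B3LYP-D3(BJ)/def2-SVP in the gas phase, with geometries and harmonic frequencies of that level; in this class one molecule passes through the saddle point. The energy that vibrations keep at absolute zero, the zero-point energy, differs between starting point and saddle point: that difference is added to the electronic barrier. The electronic barrier of this step, 14.0 kcal/mol, becomes 13.8 kcal/mol with zero-point energy: the correction amounts to -0.2 kcal/mol. 73 of this class's steps give a median correction of -0.5 kcal/mol; their middle four fifths span -0.6 kcal/mol to -0.3 kcal/mol; the step told here lies over that range. An estimate for a further step of the class: its electronic barrier with 0.5 kcal/mol taken off, give or take 0.2 kcal/mol; at least four counted steps in five bear that out. 14.0 kcal/mol less 0.5 kcal/mol leaves 13.5 kcal/mol; computed: 13.8 kcal/mol; the gap, 0.3 kcal/mol, lies outside the margin.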